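`C1CC1/[CH:6]=[CH:4]\[CH2:1][O:5][CH:3]=[CH2:7]`

Six atoms make up the ring in which the bonds change: C1, C4, C6, C7, C3 and O5, taken in that sequence, with a boat shape at the saddle point. Five of these six links are present in the reactant, `C1CC1/[CH:6]=[CH:4]\[CH2:1][O:5][CH:3]=[CH2:7]`, an ether; the sixth, between C6 and C7, is absent there. O5 joins two carbon units. On one side stands a vinyl group, with C3 attached to O5 and C7 as its methylene end. On the other side stands C1, a methylene carbon, which leads to the double bond between C4 and C6. That double bond has the Z configuration, with C1 and the cyclopropyl group cis to each other. The cyclopropyl group on C6 is the one substituent on the reacting atoms; every other position on these carbons carries hydrogen.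

In this step the C7-C6 bond forms and the O5-C1 bond breaks. C3-O5 rises to a double bond and C1-C4 rises to a double bond, while C7-C3 drops to a single bond and C4-C6 drops to a single bond. The reactant, read from C7 through O5 to C6, has a double bond at each end of its chain. The product, read from O5 through C7 and C6 to C1, likewise has a double bond at each end of a chain, now a different one.

The product, `[CH2:1]=[CH:4][C@H:6]([CH2:7][CH:3]=[O:5])C1CC1`, is an aldehyde: C3 carries O5 as its carbonyl oxygen and one hydrogen, and C7 is a methylene group between C3 and C6. C6 is now a stereocentre with four different substituents: hydrogen, the cyclopropyl group with its ring intact, the chain through C7, and a vinyl group made up of C4 and C1, with C1 as the methylene end.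

A card of this reaction's class is counted over 49 reactions that we have computed ourselves, each with a path that joins its two ends; each is, as drawn, a Claisen-type [3,3]-sigmatropic rearrangement of an allyl vinyl or allyl aryl ether, sulfide or amine; all of them are computed here along the path that passes through a boat-shaped saddle point, start from a 6-substituted allyl vinyl ether, and vary in the (Z) group on the end carbon of the allyl part. The level is ωB97M-V/def2-TZVP//B3LYP-D3(BJ)/def2-SVP in the gas phase, the energies are electronic, and a barrier counts from the minimum at the reactant end of the path. Eight of ten barriers of the card lie between 37.4 kcal/mol and 41.1 kcal/mol; the median is 39.8 kcal/mol. Tried on its own members, each left out in turn, the median of the others misses the calculated barrier by 1.4 kcal/mol on the mean; 82% of these estimates lie within two kcal/mol. For this reaction the estimate, the median of the other members, is 39.8 kcal/mol. The barrier from the calculation itself is 38.6 kcal/mol. This barrier lies inside the span in which eight of ten of the card's barriers lie. The estimate is 1.2 kcal/mol too high; this miss is about as large as the card's mean error, 1.4 kcal/mol. At the saddle point, for C7-C6 eight of ten of the card's reactions have 2.44 Å to 2.52 Å, the card estimates 2.49 Å, and the calculation gives 2.49 Å; for O5-C1 eight of ten of the card's reactions have 1.97 Å to 2.10 Å, the card estimates 2.03 Å, and the calculation gives 2.05 Å. The saddle point is central, judged by how far the bond changes have come.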